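Two bonds have to be made in `CC[N+:5](=[CH2:6])[O-:4].Fc1cc(F)cc([C:7]#[N:9])c1>>CC[N:5]1[CH2:6][N:9]=[C:7](c2cc(F)cc(F)c2)[O:4]1`: C6-N9 and O4-C7. Two others change as drawn: C6-N5 drops to a single bond, and N9-C7 drops to a double bond. The step drawn here, read from left to right, is a 1,3-dipolar cycloaddition of a nitrone to a nitrile. The nitrone `[CH2:6]=[N+:5]([O-:4])CC` has three of the reacting atoms in a chain, O4, N5 and C6. O4 is the terminal oxygen, with a negative formal charge, and is bonded only to N5. N5 bears a positive formal charge and carries the ethyl group, joined through that group's methylene carbon. C6 is the other end of the chain, a methylene end bearing two hydrogens and no other substituent. The nitrile `[N:9]#[C:7]c1cc(F)cc(F)c1` brings two reacting atoms, C7 and N9, joined by a triple bond. N9 is terminal and bears nothing beyond C7. C7 carries a phenyl ring, attached directly through a ring carbon, and that ring has fluorine atoms at both positions meta to the cyano group; its ortho positions and its para position bear hydrogen. The new bonds join end to end: the methylene carbon C6 bonds to the terminal nitrogen N9, and the oxygen O4 bonds to the aryl-bearing carbon C7. At the saddle point the reacting atoms O4, N5, C6, N9 and C7 form a ring of five atoms. The product `CC[N:5]1[CH2:6][N:9]=[C:7](c2cc(F)cc(F)c2)[O:4]1` contains a ring that runs from O4 through N5, C6, N9 and C7 and back to O4. In it N5 has three single bonds, to the ethyl group, to C6 and to O4, and neither N5 nor O4 carries a formal charge. C6 lies between N5 and N9 and retains its two hydrogens. N9-C7 is the one double bond of that ring, and C7 bears O4 and the difluorophenyl group. N5-O4 is drawn as a single bond in the nitrone and in the product. The ethyl group and the aryl ring appear unaltered on both sides of the reaction. Energies are electronic, at B3LYP-D3(BJ)/def2-SVP in the gas phase, counted from the complex of the two partners; how far a bond has come means the share made of its change in Wiberg bond order between the path's two ends. This step's barrier is 17.6 kcal/mol and its reaction energy -19.0 kcal/mol. The saddle point has C6-N9 at 2.05 Å (bond order 0.39) and O4-C7 at 1.88 Å (bond order 0.43). The 57 steps of its class, computed alike, have a median of 40% for how far the two forming bonds have come at the saddle point, and eight of ten lie between 36% and 42%; here it is 40% on the mean: this step lies inside that span. These steps split at their median reaction energy, -16.6 kcal/mol: the more downhill half has its saddle points at a median of 39%, the other half at 41%: in this class the bonds have come less far at the saddle points of the more downhill steps; this step is of the more downhill half. Three classes computed alike, in the order of their median reaction energies, each with that median and with the median of how far the bonds have come at its saddle points: a 1,5-electrocyclisation of an N-vinyl nitrile imine, 104 steps: -39.9 kcal/mol, 26%; this step's class, 57 steps: -16.6 kcal/mol, 40%; a 1,5-shift of an acyl group between the two oxygens of an enol ester of a 1,3-dicarbonyl compound, 183 steps: +0.3 kcal/mol, 50%. Eight of ten or more of the steps of this step's class keep within 4 points of its median; allow for as much on a next step of the class; less far the more downhill that next step is. At the more reliable ωB97M-V/def2-TZVP the median reaction energy for the 1,5-electrocyclisation of an N-vinyl nitrile imine would be about -51 kcal/mol in place of -39.9 kcal/mol.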